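`FC(F)(F)O[C@H:1]1[CH2:4][C:3](c2ccccc2)=[N:9]1`

What does exchanging the trifluoromethoxy group on C1 for a methoxy group do to the ring opening of a four-membered ring?

The two reactants, `FC(F)(F)O[C@H:1]1[CH2:4][C:3](c2ccccc2)=[N:9]1` and `CO[C@H:1]1[CH2:4][C:3](c2ccccc2)=[N:9]1`, share a ring of C1, C4, C3 and N9. C3 carries a phenyl ring and is joined to N9 by a double bond. C4 is a methylene carbon between C3 and C1. C1 is singly bonded to N9 and carries an oxygen atom in both members. The difference lies on the carbon bonded to that oxygen, which bears three fluorine atoms in one member and three hydrogen atoms in the other.

On opening, C4-C1 breaks, C4-C3 rises to a double bond, N9-C1 rises to a double bond, and C3-N9 drops to a single bond. The varied group therefore sits directly on a reacting atom: C1 is one end of the breaking bond C4-C1 and one end of N9-C1.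

Three questions are open. How high is the barrier in each member? What charge do the two ends of the breaking bond carry at the transition state? Where does each step end?

The level is ωB97M-V/def2-TZVP//B3LYP-D3(BJ)/def2-SVP in the gas phase and the energies are given in electronic energy, unless something else is named; a barrier is counted from the reactant at its lowest located minimum. Going from the trifluoromethoxy member to the methoxy member lowers the barrier in electronic energy above the reactant at its lowest located minimum at ωB97M-V/def2-TZVP//B3LYP-D3(BJ)/def2-SVP in the gas phase by 5.0 kcal/mol, from 30.6 kcal/mol to 25.6 kcal/mol.

Now the transition state of each member. Bond orders are Wiberg bond orders in the IAO basis and charges are IAO charges, at B3LYP-D3(BJ)/def2-SVP. The transition state is central in both members.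

Start with C1, the atom that bears the group. The calculation has a charge of 0.21 e on C1 at the transition state of the trifluoromethoxy member, beside a charge of 0.23 e on C1 at the transition state of the methoxy member. The other end of the breaking bond is C4, the methylene carbon. The charge on C4 at the transition state of the methoxy member, -0.40 e, is more negative than that at the transition state of the trifluoromethoxy member, -0.37 e.

The products are `[CH2:4]=[C:3](/[N:9]=[CH:1]/OC(F)(F)F)c1ccccc1` and `[CH2:4]=[C:3](/[N:9]=[CH:1]/OC)c1ccccc1`, open chains in which C4 is a methylene end on C3 and N9 links C3 to C1. For the energy of the whole step, the reaction energy in electronic energy between the separate, relaxed molecules of the two sides at ωB97M-V/def2-TZVP//B3LYP-D3(BJ)/def2-SVP in the gas phase for the methoxy member, -9.2 kcal/mol, is lower than that for the trifluoromethoxy member, -1.8 kcal/mol.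

One comparison of the two barriers remains. The barrier in electronic energy above the reactant at its lowest located minimum at B3LYP-D3(BJ)/def2-SVP in the gas phase for the trifluoromethoxy member, 27.1 kcal/mol, is higher than that for the methoxy member, 22.4 kcal/mol.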